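In the cation `[OH+]=C([C:1](C(F)(F)F)=[CH2:6])[C:8](C(F)(F)F)=[CH2:7]`, C1 and C8 each carry a trifluoromethyl group and a methylene end, C6 on C1 and C7 on C8. Both C1 and C8 are bonded to the central carbon, which bears the protonated carbonyl oxygen, and that oxygen holds the formal positive charge. The step as drawn is `[OH+]=C([C:1](C(F)(F)F)=[CH2:6])[C:8](C(F)(F)F)=[CH2:7]>>OC1=[C:8](C(F)(F)F)[CH2:7][CH2:6][C+:1]1C(F)(F)F`.

As drawn, from left to right, this step is a Nazarov cyclisation.

The two methylene ends meet: C6-C7 forms. C6-C1 drops to a single bond. C8-C7 drops to a single bond, as does the carbon-oxygen double bond of the protonated carbonyl. The product `OC1=[C:8](C(F)(F)F)[CH2:7][CH2:6][C+:1]1C(F)(F)F` contains a five-membered ring of carbon atoms. In that drawing, a double bond joins C8 to the carbon bearing the hydroxyl group, and the formal positive charge has moved from oxygen to C1, next to its trifluoromethyl group. How high is the barrier to this closure? Does its height remain one number when the kind of energy, the level of theory or the medium is changed?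

The level is ωB97M-V/def2-TZVP//B3LYP-D3(BJ)/def2-SVP in the gas phase and the energies are given in electronic energy, unless something else is named; a barrier is counted from the reactant at its lowest located minimum. For the closure of C6-C7, the calculation finds a barrier of 19.4 kcal/mol in electronic energy above the reactant at its lowest located minimum at ωB97M-V/def2-TZVP//B3LYP-D3(BJ)/def2-SVP in the gas phase.

The bare electronic energy is the starting point for the other kinds of energy. Zero-point energy is the vibrational energy that a molecule retains even in its lowest vibrational state. Including this term gives a barrier of 18.4 kcal/mol in electronic energy with zero-point energy above the reactant at its lowest located minimum at ωB97M-V/def2-TZVP//B3LYP-D3(BJ)/def2-SVP in the gas phase. The next kind of energy is enthalpy, with a barrier of 18.1 kcal/mol in enthalpy above the reactant at its lowest located minimum at ωB97M-V/def2-TZVP//B3LYP-D3(BJ)/def2-SVP in the gas phase. Free energy then brings a barrier of 18.4 kcal/mol in free energy (harmonic, 1 atm) above the reactant at its lowest located minimum at ωB97M-V/def2-TZVP//B3LYP-D3(BJ)/def2-SVP in the gas phase. A change of standard state gives a barrier of 18.4 kcal/mol in free energy (harmonic, 1 M) above the reactant at its lowest located minimum at ωB97M-V/def2-TZVP//B3LYP-D3(BJ)/def2-SVP in the gas phase. The Grimme treatment of the low modes yields a barrier of 18.5 kcal/mol in free energy (low modes after Grimme, 1 atm) above the reactant at its lowest located minimum at ωB97M-V/def2-TZVP//B3LYP-D3(BJ)/def2-SVP in the gas phase. Applying that treatment at the other standard state gives a barrier of 18.5 kcal/mol in free energy (low modes after Grimme, 1 M) above the reactant at its lowest located minimum at ωB97M-V/def2-TZVP//B3LYP-D3(BJ)/def2-SVP in the gas phase.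

What happens when the functional and basis set change while the geometries stay the same? With the saddle point and the minima on both sides kept as optimised at B3LYP-D3(BJ)/def2-SVP, the barrier in electronic energy above the reactant at its lowest located minimum in the gas phase comes to 20.0 kcal/mol at B3LYP-D3(BJ)/def2-SVP, 17.1 kcal/mol at PBE0-D3(BJ)/def2-SVP, 19.2 kcal/mol at ωB97X-D/6-311+G(d,p), 18.4 kcal/mol at ωB97X-D/def2-TZVP and 19.4 kcal/mol at ωB97M-V/def2-TZVP. Level by level, set against B3LYP-D3(BJ)/def2-SVP, PBE0-D3(BJ)/def2-SVP//B3LYP-D3(BJ)/def2-SVP lowers the barrier, counted from the reactant at its lowest located minimum, by 2.9 kcal/mol, both in electronic energy in the gas phase. In the next comparison, set against B3LYP-D3(BJ)/def2-SVP, ωB97X-D/def2-TZVP//B3LYP-D3(BJ)/def2-SVP lowers the barrier, counted from the reactant at its lowest located minimum, by 1.6 kcal/mol, both in electronic energy in the gas phase. Likewise, set against B3LYP-D3(BJ)/def2-SVP, ωB97X-D/6-311+G(d,p)//B3LYP-D3(BJ)/def2-SVP moves the barrier, counted from the reactant at its lowest located minimum, by 0.8 kcal/mol, which counts as about the same, both in electronic energy in the gas phase.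

Four solvent shifts come last. For the first solvent, going from the gas phase to a conductor-like polarizable continuum model of toluene at B3LYP-D3(BJ)/def2-SVP, in electronic energy, lowers the barrier, counted from the reactant at its lowest located minimum, by 2.7 kcal/mol. With the second model of that solvent, going from the gas phase to the SMD (solvation model based on density) continuum model of toluene at B3LYP-D3(BJ)/def2-SVP, in electronic energy, lowers the barrier, counted from the reactant at its lowest located minimum, by 3.5 kcal/mol. For the other solvent, going from the gas phase to a conductor-like polarizable continuum model of acetonitrile at B3LYP-D3(BJ)/def2-SVP, in electronic energy, lowers the barrier, counted from the reactant at its lowest located minimum, by 5.0 kcal/mol. With its second model, going from the gas phase to the SMD (solvation model based on density) continuum model of acetonitrile at B3LYP-D3(BJ)/def2-SVP, in electronic energy, lowers the barrier, counted from the reactant at its lowest located minimum, by 7.0 kcal/mol.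

Where does the step lead? The step has a reaction energy in electronic energy between the minima at the two ends of the path at B3LYP-D3(BJ)/def2-SVP in the gas phase that comes to -3.0 kcal/mol. The ring closure has a reaction energy in electronic energy between the minima at the two ends of the path at ωB97M-V/def2-TZVP//B3LYP-D3(BJ)/def2-SVP in the gas phase that comes to -2.2 kcal/mol.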